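As drawn in `C[N-:8][N+:5]#[C:2]C(F)(F)F.N#C[C:6]#[CH:4]>>C[n:8]1[n:5][c:2](C(F)(F)F)[cH:4][c:6]1C#N`, a methyl group sits on N8 and a trifluoromethyl group on C2 of the first reactant, while a cyano group sits on C6 and a hydrogen on C4 of the second. As drawn, from left to right, this step is a 1,3-dipolar cycloaddition of a nitrile imine to an alkyne. In the nitrile imine, the reacting chain runs from C2 through N5 to N8: C2-N5 is drawn as a triple bond, N5 carries the formal positive charge, and N8 carries the formal negative charge. In the alkyne, C4-C6 is drawn as a terminal triple bond, with C4 as the terminal carbon. Two bonds form. C2-C4 joins the carbon bearing the trifluoromethyl group to the terminal alkyne carbon, and N8-C6 joins the methylated nitrogen to the carbon bearing the cyano group. New in the product is a pyrazole ring of five atoms, in which the formal charges on N5 and N8 are gone and C4 bears the sole ring hydrogen. Geometries from B3LYP-D3(BJ)/def2-SVP; on them electronic energies in the gas phase, barriers from the complex of the two partners. This step's barrier reads 6.7 kcal/mol at B3LYP/def2-SVP and 5.1 kcal/mol at B3LYP-D3(BJ)/def2-SVP, a move by -1.6 kcal/mol. Computed alike, 121 steps of its class show a median move of -1.9 kcal/mol; eight of ten are found in the span from -2.8 kcal/mol to 0.0 kcal/mol: this step lies inside that span. For a next step computed alike, put the B3LYP-D3(BJ)/def2-SVP barrier at the B3LYP/def2-SVP barrier plus the class's median, allowance 1.9 kcal/mol: eight of ten or more of the counted steps lay inside. With no median added, this step's two barriers, 6.7 kcal/mol and 5.1 kcal/mol, are 1.6 kcal/mol apart; the sum comes to 4.8 kcal/mol with the median, 0.3 kcal/mol away: within the allowance. This step is one of the 121 steps counted.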